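Which groups do you see on the labelled atoms of `C[C@@H:7]1[CH:6]=[C:2](Br)[CH2:5][C:3]1=[O:4]>>C/[CH:7]=[CH:6]\[C:2](Br)=[CH2:5].[C-:3]#[O+:4]`? You see a ketone carbonyl, a methyl group, a bromine atom and a methylene group, all on one ring. The step drawn here, read from left to right, is a cheletropic loss of carbon monoxide from a cyclic ketone to a diene.

Now take the ketone, `C[C@@H:7]1[CH:6]=[C:2](Br)[CH2:5][C:3]1=[O:4]`, and walk round its ring with me. How many atoms are in the ring? Five, all of them carbon: C3, C7, C6, C2 and C5. What does each one carry? C3 is the carbonyl carbon, doubly bonded to O4, and it bears no hydrogen. Its ring neighbours are C7 and C5. C7 carries the methyl group and one hydrogen, and it is a stereocentre as drawn. C5 is the methylene group, with two hydrogens, and it stands between C3 and C2. C2 bears the bromine and is joined by a double bond to C6, which carries one hydrogen and is also bonded to C7.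

Which bonds change? Two bonds break, C7-C3 and C5-C3, and these are the two ring bonds of C3. C3-O4 rises to a triple bond. C7-C6 rises to a double bond, C2-C5 rises to a double bond, and C6-C2 drops to a single bond.

What is new in the diene `[CH2:5]=[C:2](Br)/[CH:6]=[CH:7]\C`? The ring is gone, and C5 is now a methylene end. The methyl group and C2 stand on the same side of the C7-C6 double bond, and C7 is no stereocentre now. The other product, `[C-:3]#[O+:4]`, has a formal negative charge on C3 and a formal positive charge on O4.

Counted from the reactant at its lowest located minimum: electronic energies, gas phase, geometries from B3LYP-D3(BJ)/def2-SVP throughout. From B3LYP/def2-SVP to B3LYP-D3(BJ)/def2-SVP this step's barrier goes from 57.3 kcal/mol to 56.1 kcal/mol: by -1.2 kcal/mol. Among the 378 steps of its class computed alike the median move is -1.1 kcal/mol; between -1.8 kcal/mol and -0.6 kcal/mol lie eight of ten: this step lies inside that span. Add the class's median to a barrier at B3LYP/def2-SVP: in eight of ten or more of these steps the sum lay within 0.7 kcal/mol of the barrier at B3LYP-D3(BJ)/def2-SVP; on a next step of the class allow for as much. For this step the sum is 56.2 kcal/mol and the barrier at B3LYP-D3(BJ)/def2-SVP 56.1 kcal/mol: 0.1 kcal/mol apart, within the allowance.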